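`CC(=O)OC[C@@H:8]1[O:9][C:5](=O)[C:4]1(C)C`

What can be read off the drawing before anything is claimed about it? The reactant holds a ring of four atoms. That ring runs from C4 through C5 and O9 to C8 and back to C4. C4 carries two methyl groups and no hydrogen. C5 is a carbonyl carbon, with its exocyclic oxygen, and it is bonded to the ring oxygen O9. C8 carries one hydrogen and an acetoxymethyl group, whose ester group stands outside the ring. The step as drawn is `CC(=O)OC[C@@H:8]1[O:9][C:5](=O)[C:4]1(C)C>>CC(=O)OC[CH:8]=[O:9].C[C:4](C)=[C:5]=O`.

As drawn, from left to right, this step is a [2+2] cycloreversion of a beta-lactone to a ketene and a carbonyl compound.

What must happen to the bonds is plain from the two sides of the arrow. Two ring bonds break, C4-C8 and O9-C5. C4-C5 rises to a double bond, and C8-O9 rises to a double bond. What is left open by the drawing is how all this comes about, and how much it costs.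

The forecaster reasoned that C4-C8 would be the weaker of the two ring bonds. It thought that the two methyl groups on C4 would ease that cleavage. The forecaster argued that O9 would stay tied to C5 for longer, because that ester-type bond should have some double-bond character. It expected C4-C8 to change before O9-C5. The forecaster reasoned that the step would cost energy overall, so the transition state should lie late. It expected a single stage through one transition state. The forecaster thought that the four-membered ring would lower the barrier, and it thought that breaking a carbon-carbon bond would still be costly. From these considerations it guessed a figure for the barrier.

Those are claims to be tested, and a test needs agreed terms. The heights come first. Unless something else is named, an energy here is an electronic energy at B3LYP-D3(BJ)/def2-SVP in the gas phase, and a barrier is counted from the minimum at the reactant end of the path. Bonds need a measure of their own as well. The bond orders are of Wiberg's kind, in the IAO basis.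

Where do C4-C8 and O9-C5 stand near the opening of the stretch? At 1% of the stretch of the path in which the bonds change the electronic energy at B3LYP-D3(BJ)/def2-SVP in the gas phase is 14.4 kcal/mol above the minimum at the reactant end of the path, with C4-C8 at 1.58 Å (bond order 0.92), O9-C5 at 1.39 Å (0.97).

A sceptic wants the pass itself next, so where on the stretch is the saddle point? The transition state lies at 65% of the stretch of the path in which the bonds change. And what do the two ring bonds look like at that spot? At 65% of the stretch of the path in which the bonds change the electronic energy at B3LYP-D3(BJ)/def2-SVP in the gas phase is 55.3 kcal/mol above the minimum at the reactant end of the path, with C4-C8 at 2.20 Å (bond order 0.35), O9-C5 at 1.97 Å (0.32).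

How high is that pass, and does the figure depend on the method? The climb to the saddle point comes out as a barrier of 55.3 kcal/mol in electronic energy above the minimum at the reactant end of the path at B3LYP-D3(BJ)/def2-SVP in the gas phase. Beside it stands a barrier of 60.6 kcal/mol in electronic energy above the minimum at the reactant end of the path at ωB97M-V/def2-TZVP//B3LYP-D3(BJ)/def2-SVP in the gas phase.

With these figures in hand, each open claim can be examined in turn, beginning with the height. The blind forecast of 40.0 kcal/mol for the barrier in electronic energy above the minimum at the reactant end of the path at B3LYP-D3(BJ)/def2-SVP in the gas phase was 15.3 kcal/mol too low. For the place of the saddle point on the path, the blind forecast that the transition state would be late holds: judged by how far the bond changes have come, the transition state is late. The forecast that the path would run in one stage holds: the path runs in one stage.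

That leaves the sequence of the two ring bonds. The thing to compare is where each one reaches the midpoint of its own change. C4-C8 reaches half of its change at 57% of the stretch of the path in which the bonds change, and O9-C5 reaches half of its change at 54% of that stretch. The blind forecast that C4-C8 would change before O9-C5 along the path stays open: the calculation does not settle it.

What remains of the two ring bonds near the close of the stretch? At 97% of the stretch of the path in which the bonds change the electronic energy at B3LYP-D3(BJ)/def2-SVP in the gas phase is 41.7 kcal/mol above the minimum at the reactant end of the path, with C4-C8 at 2.57 Å (bond order 0.07), O9-C5 at 2.43 Å (0.04).

The point at 97% of that stretch is not the path's end: its energy stands 12.5 kcal/mol above the minimum at the product end of the path. The step as a whole carries a reaction energy of 29.2 kcal/mol in electronic energy between the minima at the two ends of the path at B3LYP-D3(BJ)/def2-SVP in the gas phase.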